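In `C[c:2]1[n:7][n:1][cH:11][n:8][n:6]1` a methyl group sits on C2 and a hydrogen on C11, and each of these two ring carbons stands between two ring nitrogens: N6 and N7 beside C2, N1 and N8 beside C11. In `c1ccc([C:9]#[CH:10])nc1` a pyridine ring sits on C9, and C10 carries a hydrogen.

The step as drawn is `C[c:2]1[n:7][n:1][cH:11][n:8][n:6]1.c1ccc([C:9]#[CH:10])nc1>>C[C@:2]12[N:7]=[N:1][C@H:11]([N:8]=[N:6]1)[CH:10]=[C:9]2c1ccccn1`. The step drawn here, read from left to right, is a Diels-Alder reaction of an azine with an alkyne. Two bonds form: C2-C9 and C11-C10. In the drawn product C2 and C11 are bridgeheads, joined through N7 and N1, through N6 and N8, and through C9 and C10.

From these structures one would expect a single stage through one transition state, with both new bonds closing in one event. The forecaster reasoned that nothing in the drawing pointed to an intermediate. It thought that C10 would be the more nucleophilic end of the alkyne, since the pyridine ring on C9 should draw density away from that end, but this was mistaken: an acceptor ring on C9 makes C10 the more electrophilic end. It judged that C11 would be the more electrophilic carbon of the ring, since the methyl group on C2 should donate weakly into the ring. On the forecaster's reasoning, C11-C10 should therefore run ahead of C2-C9, which would close later between the two substituted carbons.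

The forecaster argued that the lone methyl group would leave the ring only a moderate diene. It assumed that the pyridine ring would lower the donor ability of the alkyne, and that the barrier would reflect this. The transition state was expected to be central, with both forming bonds still long.

Now the path. The setting, unless another is named: electronic energy, B3LYP-D3(BJ)/def2-SVP, the gas phase, with a barrier measured from the complex of the two partners. By bond order is meant the Wiberg bond order in the IAO basis, by charge the IAO charge. The atoms to look at are C2 and C9, then C11 and C10. 3% of the way along the stretch of the path in which the bonds change, the electronic energy at B3LYP-D3(BJ)/def2-SVP in the gas phase lies 12.3 kcal/mol above the complex of the two partners; C2-C9 measures 2.74 Å (bond order 0.04), C11-C10 measures 2.48 Å (0.08).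

Where does the transition state lie? The transition state lies at 37% of the stretch of the path in which the bonds change. On its position by bond order, the blind forecast that the transition state would be central does not hold: at the transition state the two forming bonds stand, on average, at 30% of their change in bond order; under 40% counts as early and over 60% as late, so it is early; the per cent of the stretch measures something else, the place on the way.

How high is that saddle point? The calculation finds a 24.3 kcal/mol barrier above the complex of the two partners, in electronic energy at ωB97M-V/def2-TZVP//B3LYP-D3(BJ)/def2-SVP in the gas phase, and a 21.9 kcal/mol barrier above the complex of the two partners, in electronic energy at B3LYP-D3(BJ)/def2-SVP in the gas phase. The blind forecast of 22.0 kcal/mol for the barrier in electronic energy above the complex of the two partners at B3LYP-D3(BJ)/def2-SVP in the gas phase proved 0.1 kcal/mol too high, which counts as a hit.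

Do the two new bonds change together or one after the other? The blind forecast that C11-C10 would change before C2-C9 along the path holds: along the path C11-C10 changes before C2-C9. C11-C10 is half changed at 43% of the stretch of the path in which the bonds change, and C2-C9 is half changed at 63% of that stretch.

And how many stages does the path take? The blind forecast that the path would run in one stage holds: along the path the bonds change in one stage.

Then the same four atoms, C2, C9, C11 and C10, are the ones to look at. 99% of the way along the stretch of the path in which the bonds change, the electronic energy at B3LYP-D3(BJ)/def2-SVP in the gas phase lies 23.2 kcal/mol below the complex of the two partners; C2-C9 measures 1.59 Å (bond order 0.94), C11-C10 measures 1.51 Å (1.01). The path goes on beyond the point at 99% of that stretch: the energy there is still 9.1 kcal/mol above the minimum at the product end of the path. Overall the step has a reaction energy that comes to -32.3 kcal/mol between the minima at the two ends of the path, in electronic energy at B3LYP-D3(BJ)/def2-SVP in the gas phase.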